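In the reaction as drawn, `C[CH2:7][C@H:1](CC(F)F)[N+:4](C)(C)[O-:8]>>C/[CH:7]=[CH:1]/CC(F)F.C[N:4](C)[OH:8]`, the reacting carbon C1 carries the nitrogen N4, and N4 bears two methyl groups and the oxygen O8. As drawn, from left to right, this step is a Cope elimination. The reactant, `C[CH2:7][C@H:1](CC(F)F)[N+:4](C)(C)[O-:8]`, is an amine oxide: N4 has a formal positive charge, O8 has a formal negative charge, and the molecule as a whole is neutral. Besides N4, C1 bears one hydrogen, the neighbouring carbon C7 and a methylene group attached to a carbon with two fluorine atoms; the configuration at C1 is specified in the drawing. C7 is a methylene carbon, with H7, a second hydrogen and a methyl group. On the product side stand two separate neutral molecules. One is the alkene `C/[CH:7]=[CH:1]/CC(F)F`, in which the methyl group on C7 and the methylene group on C1 are drawn trans across the double bond. The other is dimethylhydroxylamine, `C[N:4](C)[OH:8]`. The H7-O8 bond is new on the product side, while H7-C7 and C1-N4 are gone. C7-C1 rises to a double bond. The energies are electronic, in the gas phase; a reaction energy is the difference between the separate, relaxed molecules of the two sides; the geometries come from B3LYP-D3(BJ)/def2-SVP and stay the same at both levels. This step's reaction energy reads 4.7 kcal/mol at B3LYP-D3(BJ)/def2-SVP and -0.3 kcal/mol at B3LYP-D3(BJ)/def2-TZVP: the reaction energy shifts by -5.0 kcal/mol; the reaction energy's sign turns between the two levels. Within the class, over 81 counted steps, the shift has its median at -3.1 kcal/mol; -4.4 kcal/mol to -2.0 kcal/mol holds eight of ten; this step is among those counted and lies under that span. For a further step of this class, the class's rule gives that step's reaction energy at B3LYP-D3(BJ)/def2-TZVP as the one at B3LYP-D3(BJ)/def2-SVP less 3.1 kcal/mol, with a margin of 1.3 kcal/mol, as far as that span reaches from the median; such a margin covers the move from one level to the other and says nothing of the error left at the second. Worked on this step, 4.7 kcal/mol less 3.1 kcal/mol makes 1.6 kcal/mol, against -0.3 kcal/mol at B3LYP-D3(BJ)/def2-TZVP, 1.9 kcal/mol away, outside the margin; if the 3.1 kcal/mol is left out, the gap comes to 5.0 kcal/mol. With the geometries unchanged, a better level, ωB97M-V/def2-TZVP, gives this step a reaction energy of +3.3 kcal/mol. In electronic energy the step is therefore uphill, not downhill.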